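`C1COC(/[CH:2]=[CH:1]/[O:9][CH2:7][CH:5]=[CH2:8])O1`

Bonds to make and break in this one step: C2-C8 forms and O9-C7 breaks. Around them the double bonds shift: C1-O9 rises to a double bond and C7-C5 rises to a double bond, and in the same step C2-C1 drops to a single bond and C5-C8 drops to a single bond.

Reactant, with labels: `C1COC(/[CH:2]=[CH:1]/[O:9][CH2:7][CH:5]=[CH2:8])O1`. It is an ether, with O9 at its centre. On one side O9 carries C1, which has one hydrogen and a double bond to C2. C2 also has one hydrogen, and its other substituent is a dioxolane ring, a saturated five-membered ring of three carbons and two oxygens, attached through the carbon that lies between the two ring oxygens. As drawn, that ring and O9 stand on opposite sides of the double bond between C1 and C2. On the other side O9 carries C7, a methylene carbon, joined to C5, which has one hydrogen and a double bond to the methylene end C8. So the reacting chain runs C2, C1, O9, C7, C5, C8, with C2 and C8 as its two ends. At the transition state these reacting atoms form a ring of six atoms, a boat.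

Product, with labels: `C1COC([C@@H:2]([CH2:8][CH:5]=[CH2:7])[CH:1]=[O:9])O1`. It is an aldehyde: C1 is the aldehyde carbon, keeping its one hydrogen, and O9 is its oxygen. C2 is the carbon next to the aldehyde group and a stereocentre, with four different substituents: its hydrogen, C1, the dioxolane ring, which stays intact and stays on C2, and C8. C8 is now a methylene group linking C2 to C5, and C5 has a double bond to C7, which is now the methylene end of the chain.

54 reactions that we have computed ourselves make up a card of this reaction's class: each, as drawn, a Claisen-type [3,3]-sigmatropic rearrangement of an allyl vinyl or allyl aryl ether, sulfide or amine, each with a path that joins its two ends; all of them are computed here along the path that passes through a boat-shaped saddle point, start from a 1-substituted allyl vinyl ether, and vary in the (E) group on the end carbon of the vinyl part. At ωB97M-V/def2-TZVP//B3LYP-D3(BJ)/def2-SVP in the gas phase, all energies are electronic; a barrier counts from the minimum at the reactant end of the path. The card's median barrier is 36.1 kcal/mol, and eight of ten of its barriers lie between 34.3 kcal/mol and 37.4 kcal/mol. Tried on its own members, each left out in turn, the median of the others misses the calculated barrier by 0.9 kcal/mol on the mean; 94% of these estimates lie within two kcal/mol. This reaction's own estimate, made without it, is 36.0 kcal/mol. Its calculated barrier is 36.1 kcal/mol. Against the card's middle eight tenths this barrier lies inside the span. At 0.1 kcal/mol too low, the estimate's miss is smaller than the card's mean error of 0.9 kcal/mol. At the saddle point, C2-C8 measures 2.41 Å to 2.51 Å in eight of ten of the card's reactions, 2.45 Å by the card's estimate and 2.41 Å in the calculation; O9-C7 measures 1.98 Å to 2.04 Å in eight of ten of the card's reactions, 2.01 Å by the card's estimate and 1.99 Å in the calculation. Judged by how far the bond changes have come, the transition state is central.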